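The formyl member: `N#CC[N:2]=[N+:4]=[N-:6].C/[CH:9]=[CH:8]/C=O>>C[C@H:9]1[N:6]=[N:4][N:2](CC#N)[C@@H:8]1C=O`

The methyl member: `N#CC[N:2]=[N+:4]=[N-:6].C/[CH:8]=[CH:9]/C>>C[C@H:8]1[N:2](CC#N)[N:4]=[N:6][C@@H:9]1C`

The two reactions shown share their class: either one, taken from left to right as drawn, is a 1,3-dipolar cycloaddition of an azide to an alkene.

The one change between the two structures is the group on C8: a formyl group in the formyl member, a methyl group in the methyl member. On the left-hand side of each reaction stand two molecules. One is the azide, a chain of N2, N4 and N6 with a cyanomethyl group on N2, a positive formal charge on N4 and a negative formal charge on N6. The other is an alkene with its double bond between C8 and C9 and a methyl group on C9. On the right-hand side stands one molecule, a five-membered ring of N2, N4, N6, C9 and C8 with no formal charges. In both members the right-hand side has two new bonds, N2-C8 and N6-C9. No bonded pair of atoms is parted. C8-C9 drops to a single bond, and N2-N4 drops to a single bond. The changed group sits directly on C8, an atom whose bonds change, on both sides: on an alkene carbon on the left, and on a ring carbon bonded to N2 on the right.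

Right-hand side less left-hand side, taken between the separate, relaxed molecules of the two sides: that is either member's reaction energy; structures are not part of the comparison: reactants and products are those of B3LYP-D3(BJ)/def2-SVP, and so are the harmonic frequencies; only the kind of energy changes; level and medium stay B3LYP-D3(BJ)/def2-SVP and the gas phase; reaction energies are ranked with their signs, the more negative being the lower, and not ranked at 1.0 kcal/mol or less apart; a molecule's zero-point-corrected energy takes in, beside the electronic energy, the energy that its harmonic vibrations keep at absolute zero.

In electronic energy the reaction energy of the formyl member is -25.7 kcal/mol and that of the methyl member -32.5 kcal/mol; the two differ by 6.8 kcal/mol, with the methyl member the lower.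

Taken in the zero-point-corrected energy, the reaction energy is -21.9 kcal/mol in the formyl member's case and -28.1 kcal/mol in the methyl member's; the two differ by 6.2 kcal/mol, with the methyl member the lower.

The methyl member's reaction energy less the formyl member's equals the energy of an exchange on paper, in which the methyl member's reaction runs forwards and the formyl member's backwards.

Between electronic energy and the zero-point-corrected energy the shifts in reaction energy are +3.8 kcal/mol for the formyl member, +4.4 kcal/mol for the methyl member; the difference was -6.8 kcal/mol and becomes -6.2 kcal/mol: a change of 0.6 kcal/mol.

In this class, where 490 pairs of 505 reactions are counted, one reaction energy shifts by 4.1 kcal/mol and a pair's difference by 0.2 kcal/mol (median sizes); in eight pairs out of ten the difference changes by 0.4 kcal/mol at most; for the 350 pairs that can be ranked in electronic energy, the ranking in the zero-point-corrected energy is the same in 336, reversed in none and too close to call in 14; that count includes this pair.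

For a pair of the class that was not counted, the difference in electronic energy is kept as the estimate in the zero-point-corrected energy, with 0.4 kcal/mol either way covering eight cases out of ten; in 336 of the 350 ranked pairs the lower member stays the same; the 0.2 kcal/mol of a difference compares with 4.1 kcal/mol for a reaction energy on its own: at least double; whether the harmonic treatment is right in itself, these counts do not say.

Held against that rule, this pair's difference changes by 0.6 kcal/mol, outside the rule's 0.4 kcal/mol; the ranking is the same both times: the methyl member lies lower in electronic energy and in the zero-point-corrected energy.

How often such an estimate holds was counted on some computed cases of the class; for further cases it may hold less often.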